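Groups on the reacting atoms, read off `CC[N+:9](=[CH2:1])[O-:8].C/[CH:4]=[N:6]/C>>CC[N:9]1[CH2:1][N:6](C)[C@H:4](C)[O:8]1`: N9 bears an ethyl group and is bonded to C1, a bare methylene end, and to O8, which carries the negative charge against the positive charge on N9. On the other partner, C4 bears a methyl group and a hydrogen, and N6 bears a methyl group. As drawn, from left to right, this step is a 1,3-dipolar cycloaddition of a nitrone to an imine. C1-N6 forms, O8-C4 forms, and N9, C1, N6, C4 and O8 end up in a ring of five atoms. C1-N9 drops to a single bond, and so does N6-C4. C4 is a stereocentre in the product as drawn. The saddle point in these notes is the exo one.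

Open questions: how high is the climb to that saddle point, and what does "the barrier" even refer to? What becomes of the number when the kind of energy changes? And what becomes of it when the level changes on the same geometries?

Convention for these notes: the level is ωB97M-V/def2-TZVP//B3LYP-D3(BJ)/def2-SVP in the gas phase and the energies are given in electronic energy, unless something else is named; a barrier is counted from the separated molecules. On that basis the climb comes out as a barrier of 10.2 kcal/mol in electronic energy above the separated molecules at ωB97M-V/def2-TZVP//B3LYP-D3(BJ)/def2-SVP in the gas phase.

Now walk through the kinds of energy. Zero-point energy comes in next, and the calculation has a barrier of 12.2 kcal/mol in electronic energy with zero-point energy above the separated molecules at ωB97M-V/def2-TZVP//B3LYP-D3(BJ)/def2-SVP in the gas phase. Enthalpy is the following kind, with a barrier of 11.3 kcal/mol in enthalpy above the separated molecules at ωB97M-V/def2-TZVP//B3LYP-D3(BJ)/def2-SVP in the gas phase.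

The free energy of activation is the gap in Gibbs free energy between the transition state and the separated molecules, at a stated temperature and standard state.

The harmonic treatment at the pressure standard state stands at a barrier of 25.1 kcal/mol in free energy (harmonic, 1 atm) above the separated molecules at ωB97M-V/def2-TZVP//B3LYP-D3(BJ)/def2-SVP in the gas phase. Handling the low modes the other way gives a barrier of 25.2 kcal/mol in free energy (low modes after Grimme, 1 atm) above the separated molecules at ωB97M-V/def2-TZVP//B3LYP-D3(BJ)/def2-SVP in the gas phase. Back with the harmonic modes, the concentration standard state gives a barrier of 23.3 kcal/mol in free energy (harmonic, 1 M) above the separated molecules at ωB97M-V/def2-TZVP//B3LYP-D3(BJ)/def2-SVP in the gas phase. Both changes at once give a barrier of 23.3 kcal/mol in free energy (low modes after Grimme, 1 M) above the separated molecules at ωB97M-V/def2-TZVP//B3LYP-D3(BJ)/def2-SVP in the gas phase.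

Next, keep the geometries and vary the level. On the geometries optimised at B3LYP-D3(BJ)/def2-SVP, the saddle point's and those of the minima on both sides, the barrier in electronic energy above the separated molecules in the gas phase comes to 6.2 kcal/mol at B3LYP-D3(BJ)/def2-SVP, 13.7 kcal/mol at B3LYP/6-31G(d), 11.1 kcal/mol at B3LYP-D3(BJ)/def2-TZVP, 9.1 kcal/mol at M06-2X/6-311+G(d,p) and 10.2 kcal/mol at ωB97M-V/def2-TZVP. Take the offsets one at a time. Set against B3LYP-D3(BJ)/def2-SVP, B3LYP/6-31G(d)//B3LYP-D3(BJ)/def2-SVP raises the barrier, counted from the separated molecules, by 7.5 kcal/mol, both in electronic energy in the gas phase. Next, set against B3LYP-D3(BJ)/def2-SVP, B3LYP-D3(BJ)/def2-TZVP//B3LYP-D3(BJ)/def2-SVP raises the barrier, counted from the separated molecules, by 4.9 kcal/mol, both in electronic energy in the gas phase. Lastly, set against B3LYP-D3(BJ)/def2-SVP, M06-2X/6-311+G(d,p)//B3LYP-D3(BJ)/def2-SVP raises the barrier, counted from the separated molecules, by 2.9 kcal/mol, both in electronic energy in the gas phase.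

Where does the step lead? To the ring `CCN1CN(C)[C@H](C)O1`. The step has a reaction energy in electronic energy between the minima at the two ends of the path at ωB97M-V/def2-TZVP//B3LYP-D3(BJ)/def2-SVP in the gas phase that comes to -19.4 kcal/mol. The same step has a reaction energy in electronic energy between the minima at the two ends of the path at B3LYP-D3(BJ)/def2-SVP in the gas phase that comes to -14.5 kcal/mol.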